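The forecaster thought first of a hydrogen molecule being pushed out of a chain of three nitrogens. The starting material is `CNN(N)C(C)N`, with labels `CC(N)[N:2]([NH2:8])[NH:5]C`. N2 sits in the middle of the chain and is bonded to both N8 and N5. N8 carries H8, and N5 carries H5 along with a methyl group. In this step N8-H8 breaks, N5-H5 breaks and H5-H8 forms. What remains is `[H]/[N:8]=[N+:2](\[N-:5]C)[C@H](C)N`, drawn with a positive charge on N2 and a negative charge on N5, next to `[H][H]`.

The forecaster reasoned that the two hydrogens would have to come close to each other while both bonds to nitrogen stretch. It reasoned that both hydrogens start out partly positive, so that the electron pair of the new bond would have to be drawn in from the nitrogen framework. The forecaster argued that the methyl group on N5 and the aminoethyl group on N2 would give some help to the charged product. The forecaster judged that a saturated starting material going to a charge-separated product should still cost a great deal of energy. The forecaster concluded that a climb toward such a product should place the transition state close to the product side, with H5-H8 expected to be almost closed and N5-H5 expected to be strongly stretched.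

Now to what the calculation gives, geometry before energy. The reacting atoms N2, N5, H5, H8 and N8 form a ring of five atoms at the saddle point. The calculation finds there lengths of 0.99 Å for H5-H8 and 1.50 Å for N5-H5 and 1.54 Å for N8-H8 at the transition state. For reference, the starting geometry has N5-H5 at 1.03 Å at the reactant end of the path, and the free hydrogen molecule ends with H5-H8 at 0.76 Å at the product end of the path. The saddle point shows a single imaginary frequency of 1376i cm-1.

To judge how far the bonds have come, a convention is needed: by bond order is meant the Wiberg bond order in the IAO basis, by charge the IAO charge, at B3LYP-D3(BJ)/def2-SVP. By that count, the three forming and breaking bonds have made 55% of their change in bond order on average at the transition state. The calculation also says that H5-H8, N5-H5 and N8-H8 are about equally far along at the transition state, and the path runs in one stage. The hydrogens can be followed by their charges: H5 goes from a charge of 0.19 e on H5 at the reactant end of the path to a charge of 0.00 e on H5 at the transition state.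

Then the energies, with their convention: unless something else is named, an energy here is an electronic energy at ωB97M-V/def2-TZVP on geometries from B3LYP-D3(BJ)/def2-SVP in the gas phase, and a barrier is counted from the minimum at the reactant end of the path. The calculation gives a barrier of 64.8 kcal/mol in electronic energy above the minimum at the reactant end of the path at ωB97M-V/def2-TZVP//B3LYP-D3(BJ)/def2-SVP in the gas phase. For the step as a whole it gives a reaction energy of 28.1 kcal/mol in electronic energy between the minima at the two ends of the path at ωB97M-V/def2-TZVP//B3LYP-D3(BJ)/def2-SVP in the gas phase.

That leaves the verdicts, item by item. On the barrier: the blind forecast of 65.0 kcal/mol for the barrier in electronic energy above the minimum at the reactant end of the path at ωB97M-V/def2-TZVP//B3LYP-D3(BJ)/def2-SVP in the gas phase came out 0.2 kcal/mol too high, which counts as a hit. On the new bond between the hydrogens: the blind forecast of 1.05 Å for H5-H8 at the transition state came out 0.06 Å too long, which counts as a hit. On the bond from N5 to its hydrogen: the forecast of 1.45 Å for N5-H5 came out 0.05 Å too short, which counts as a hit. On the position of the transition state: the blind forecast that the transition state would be late does not hold: this is a central transition state.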